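`CCC[N-:9]/[N+:2](C)=[N:5]/C.Cl[C:8]#[CH:1]>>CCC[N:9]1[N:2](C)[N:5](C)[C:8](Cl)=[CH:1]1`

`C/[N:5]=[N+:2](\C)[N-:9]c1c(F)c(F)c(F)c(F)c1F.Cl[C:8]#[CH:1]>>C[N:5]1[N:2](C)[N:9](c2c(F)c(F)c(F)c(F)c2F)[CH:1]=[C:8]1Cl`

Each of the two reactions drawn here, read from left to right, is a 1,3-dipolar cycloaddition of an azimine to an alkyne.

The propyl member and the pentafluorophenyl member start from the same alkyne, with a chlorine on C8 and a hydrogen on C1. Their other partner is an azimine, a chain of three nitrogens: N9, N2 and N5. In both, N2 stands in the middle and carries a methyl group and the formal positive charge. N5 carries a methyl group and is double-bonded to N2, and N9 carries the formal negative charge.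

Two bonds form: N5 joins C8, and N9 joins C1. No bond breaks as drawn. N5-N2 drops to a single bond. C8-C1, a triple bond in the alkyne, is a double bond in the product.

The one group that is changed sits on N9, an atom that gains a bond in the reaction. In the propyl member it is a straight chain of three carbons, joined to N9 by its end carbon. In the pentafluorophenyl member it is a benzene ring joined to N9 through one ring carbon, with a fluorine on each of the other five.

Each product is a neutral ring of five atoms, running N9, N2, N5, C8, C1 and back to N9. Its three nitrogens stand in a row, and its two carbons are joined by the double bond.

Which barrier is the lower is said only for gaps over 1.0 kcal/mol; no structure is optimised anew for either level: the geometries are those of B3LYP-D3(BJ)/def2-SVP; both members' barriers are counted from the separated molecules; the numbers compared are electronic energies in the gas phase.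

The barriers at B3LYP-D3(BJ)/def2-SVP are 12.4 kcal/mol for the propyl member and 9.4 kcal/mol for the pentafluorophenyl member; between the two lies a gap of 3.0 kcal/mol, the pentafluorophenyl member being the lower.

For the propyl member the barrier at ωB97M-V/def2-TZVP is 16.7 kcal/mol, for the pentafluorophenyl member it is 16.0 kcal/mol; at 0.7 kcal/mol apart the two are too close to call.

With the change of level the propyl member's barrier moves by +4.3 kcal/mol and the pentafluorophenyl member's by +6.6 kcal/mol; the pentafluorophenyl member's barrier less the propyl member's makes a gap of -3.0 kcal/mol before the change and of -0.7 kcal/mol after, a move of 2.3 kcal/mol.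

For the 354 pairs counted in this class, which 297 reactions make up, the sizes of the moves have these medians: 6.0 kcal/mol for a barrier, 0.5 kcal/mol for a gap; for eight of ten gaps the move is 1.6 kcal/mol or less; the order that is called at B3LYP-D3(BJ)/def2-SVP, in 213 pairs, stands at ωB97M-V/def2-TZVP in 187, is turned round in 1 and is too close to call in 25; this pair is among those counted.

If a further pair of this class is in question, what the gap is at B3LYP-D3(BJ)/def2-SVP serves as the estimate at ωB97M-V/def2-TZVP, and eight of ten stay within 1.6 kcal/mol of that; a barrier by itself moves by 6.0 kcal/mol in the median, at least twice as far as a gap (0.5 kcal/mol); none of these numbers says how accurate either level is.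

The gap of this pair moves by 2.3 kcal/mol, which lies beyond the 1.6 kcal/mol that covers eight cases of ten; the order of the two is called at B3LYP-D3(BJ)/def2-SVP and too close to call at ωB97M-V/def2-TZVP.

How often such an estimate holds was counted on some computed cases of the class; for further cases it may hold less often.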